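`[CH3:8][OH:1].C[C:7](C)=[N:3]c1ccc(C#N)cc1`

Two methyl groups sit on the imine carbon C7 and a para-cyanophenyl ring sits on the imine nitrogen N3, while the alcohol carbon C8 bears three hydrogens and the hydroxyl oxygen O1: `[CH3:8][OH:1].C[C:7](C)=[N:3]c1ccc(C#N)cc1>>[CH2:8]=[O:1].C[CH:7](C)[NH:3]c1ccc(C#N)cc1`. As drawn, from left to right, this step is an uncatalysed transfer of two hydrogens from an alcohol to an imine. The alcohol is methanol, `[CH3:8][OH:1]`, and the two hydrogens that change partners stand on different atoms of it: H8 is one of the three hydrogens on C8, and H1 is the hydrogen on O1. The other two hydrogens on C8 stay on that carbon. The imine, `C[C:7](C)=[N:3]c1ccc(C#N)cc1`, has a double bond between C7 and N3, and neither of these atoms bears a hydrogen as drawn. C7 carries its two methyl groups, and N3 is joined by a single bond to the ring. The cyano group stands on the ring carbon opposite the one bonded to N3, so it lies outside the set of reacting atoms. H8 passes from carbon to carbon: H8-C8 breaks and H8-C7 forms. H1 passes from oxygen to nitrogen: O1-H1 breaks and H1-N3 forms. In the same step C8-O1 rises to a double bond and C7-N3 drops to a single bond. The products are formaldehyde, `[CH2:8]=[O:1]`, and the amine `C[CH:7](C)[NH:3]c1ccc(C#N)cc1`, in which C7 now bears the former H8 beside its two methyl groups and N3 now bears the former H1 beside the ring. Barriers from the separated molecules, in electronic energy, in the gas phase, on geometries optimised at B3LYP-D3(BJ)/def2-SVP. 19.7 kcal/mol at B3LYP-D3(BJ)/def2-SVP, 31.4 kcal/mol at ωB97M-V/def2-TZVP: this step's barrier moves by +11.7 kcal/mol between the two. Over 31 steps of the class, computed alike, that change has a median of +11.0 kcal/mol; its middle eight tenths run from +10.3 kcal/mol to +12.4 kcal/mol: this step lies inside that span. Add the class's median to a barrier at B3LYP-D3(BJ)/def2-SVP: in eight of ten or more of these steps the sum lay within 1.4 kcal/mol of the barrier at ωB97M-V/def2-TZVP; on a next step of the class allow for as much. Held against this step: the sum, 30.7 kcal/mol, lies 0.7 kcal/mol from the barrier at ωB97M-V/def2-TZVP, 31.4 kcal/mol: inside the allowance.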